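Look at the groups on the reacting atoms in this step: `C[CH2:6][OH:9].C[C:5](CC1OCCO1)=[O:7]>>C[CH:6]=[O:9].C[C@@H:5](CC1OCCO1)[OH:7]`. As drawn, from left to right, this step is an uncatalysed transfer of two hydrogens from an alcohol to a carbonyl group. What is the alcohol? It is ethanol, `C[CH2:6][OH:9]`: C6 carries a methyl group, O9, H6 and a second hydrogen, and O9 carries H9. And the carbonyl partner? It is the ketone `C[C:5](=[O:7])CC1OCCO1`, where C5 is double-bonded to O7 and also carries a methyl group and a methylene group. That methylene group is joined to the carbon between the two oxygens of an acetal ring. The ring has five atoms, two of them oxygen. Which bonds change? C6-H6 breaks and H6-C5 forms, so H6 passes from carbon to carbon. O9-H9 breaks and H9-O7 forms, so H9 passes from oxygen to oxygen. C6-O9 rises to a double bond. C5-O7 drops to a single bond. The products are acetaldehyde, `C[CH:6]=[O:9]`, and the alcohol `C[C@H:5]([OH:7])CC1OCCO1`. What sits at C5 in that alcohol? You find a methyl group, the methylene group, H6 and the hydroxyl oxygen O7, and the drawing gives this centre one configuration. One level serves throughout, B3LYP-D3(BJ)/def2-SVP, and the energies are electronic; every structure stays as optimised in the gas phase; a solvent model changes the energy alone; every barrier is taken from the separated molecules. This step has a barrier of 21.3 kcal/mol in the gas phase and one of 22.6 kcal/mol in a conductor-like polarizable continuum model of toluene: a change of +1.3 kcal/mol. Looking at all 249 counted steps of this class, a median shift of +1.4 kcal/mol is found, and a span of +1.0 kcal/mol to +1.7 kcal/mol for eight of ten; this step is one of the counted; it lies within that span. Should a further step of the class come up, the barrier in the conductor-like model of toluene is estimated as the one in the gas phase plus 1.4 kcal/mol, in most cases within 0.4 kcal/mol (so far does the span reach from its median); the margin is on the shift alone, not on how true the continuum model is. This step's barrier by the rule is 21.3 kcal/mol plus 1.4 kcal/mol, which is 22.7 kcal/mol; the barrier computed in the conductor-like model of toluene is 22.6 kcal/mol; the two lie 0.1 kcal/mol apart, inside the margin; without the 1.4 kcal/mol of the rule the gap is 1.3 kcal/mol.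

How often such an estimate holds was counted on some computed cases of the class; for further cases it may hold less often.

On the same geometries the more reliable ωB97M-V/def2-TZVP gives this step a gas-phase barrier of 30.1 kcal/mol.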